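What sits on the reacting atoms? The first molecule is the nitrone `CC(=O)/[CH:6]=[N+:8](/C)[O-:2]`: C6 bears an acetyl group and one hydrogen and is double-bonded to N8, and N8 bears a methyl group, a formal positive charge and O2, which has a formal negative charge. The second molecule is `COC(=O)[C:4]#[N:3]`: C4 bears a methyl ester group and is triple-bonded to N3, the terminal atom of the cyano group.

What do they give? The product as drawn is `COC(=O)[C:4]1=[N:3][C@@H:6](C(C)=O)[N:8](C)[O:2]1`.

The step drawn here, read from left to right, is a 1,3-dipolar cycloaddition of a nitrone to a cyano group.

Which bonds change, and between which atoms? Two bonds form: C6-N3 joins the nitrone carbon to the cyano nitrogen, and O2-C4 joins the nitrone oxygen to the cyano carbon. C6-N8 drops to a single bond, and N3-C4 drops to a double bond.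

What is new in the product? A five-membered ring now links C4, N3, C6, N8 and O2. C4 bears O2 beside its ester group, C6 is a stereocentre bearing N3, N8, the acetyl group and its hydrogen, and the formal charges on N8 and O2 are gone.

The geometries come from B3LYP-D3(BJ)/def2-SVP; the barriers, electronic energies in the gas phase, count from the separated molecules.

The barrier of this step: 9.8 kcal/mol at B3LYP-D3(BJ)/def2-SVP; 10.9 kcal/mol at ωB97M-V/def2-TZVP; the move, +1.1 kcal/mol.

In its class the 57 steps computed alike have a median move of +3.2 kcal/mol; eight of ten moves range from +1.6 kcal/mol to +4.0 kcal/mol: this step lies under the lower end of that span.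

On a next step computed alike the B3LYP-D3(BJ)/def2-SVP barrier and the class's median together estimate the barrier that ωB97M-V/def2-TZVP would give, allowance 1.6 kcal/mol: eight of ten or more of the counted steps lay inside.

Before anything is added, this step's two barriers stand 1.1 kcal/mol apart; after the median is added the sum, 13.0 kcal/mol, stands 2.1 kcal/mol away, outside the allowance; on this step the median added makes the miss larger, not smaller.

The 57 steps counted do not include this step.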